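I start at the reactant end, with nothing changed yet. One partner is `C[Si](C)(C)[CH:6]=[N+:1]=[N-:3]`. It has a trimethylsilyl group on C6, then N1 in the middle, then N3 at the open end. As drawn, N1 carries the positive formal charge and N3 the negative one. The other partner is `C[C:8]#[C:7]Br`. Its triple bond joins C8, which bears the methyl group, and C7, which bears the bromine.

Now the product, `C[Si](C)(C)[C@H:6]1[N:1]=[N:3][C:7](Br)=[C:8]1C`. I read the ring off the drawing: C6, N1, N3, C7, C8, and back to C6. Five atoms. Two bonds form. C6-C8 forms. N3-C7 forms. C8-C7 drops to a double bond. C6-N1 drops to a single bond. The silyl group stays on C6, the bromine on C7, the methyl group on C8.

That fixes the connectivity. It leaves me with questions. Where on the path does the transition state lie? How long are the two new bonds there? How high is the climb? And where does the energy stand when the ring is closed?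

I need conventions before any number. For the bonds, bond orders are Wiberg bond orders in the IAO basis. For the energies, the level is B3LYP-D3(BJ)/def2-SVP in the gas phase and the energies are given in electronic energy, unless something else is named; a barrier is counted from the complex of the two partners.

I walk forward along the path. The thing to look at is the pair of gaps between the ends of the two partners, C6 facing C8 and N3 facing C7. The reacting atoms form a ring of five atoms at the saddle point. I stop at the top. The calculation finds that at 31% of the stretch of the path in which the bonds change the electronic energy at B3LYP-D3(BJ)/def2-SVP in the gas phase is 21.6 kcal/mol above the complex of the two partners, with C6-C8 at 2.31 Å (bond order 0.29), N3-C7 at 2.27 Å (0.26).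

I commit to the height. The path's own top corresponds to a 21.6 kcal/mol barrier in electronic energy above the complex of the two partners at B3LYP-D3(BJ)/def2-SVP in the gas phase. A second energy on the same geometry gives a 24.0 kcal/mol barrier in electronic energy above the complex of the two partners at ωB97M-V/def2-TZVP//B3LYP-D3(BJ)/def2-SVP in the gas phase.

As for the position of this saddle point, judged by how far the bond changes have come, the transition state is early.

Does anything interrupt the way from here to the product? On the course of the reaction, the path runs in one stage.

Next I ask each new bond where it passes its midpoint. For the carbon-carbon bond, C6-C8 is half changed at 47% of the stretch of the path in which the bonds change. For the nitrogen-carbon bond, N3-C7 is half changed at 55% of that stretch.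

I move on to the product end. What to look at now is the same two contacts, and the energy beside them. In the computed path, at 99% of the stretch of the path in which the bonds change the electronic energy at B3LYP-D3(BJ)/def2-SVP in the gas phase is 40.4 kcal/mol below the complex of the two partners, with C6-C8 at 1.52 Å (bond order 1.04), N3-C7 at 1.47 Å (1.10).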